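The forecaster thought of the diazo group adding across the triple bond on seeing this reaction: `c1ccc([CH:3]=[N+:2]=[N-:7])cc1.COC(=O)OC[C:1]#[CH:8]>>COC(=O)OC[C:1]1=[CH:8][C@@H:3](c2ccccc2)[N:2]=[N:7]1`. As drawn, from left to right, this step is a 1,3-dipolar cycloaddition of a diazo compound to an alkyne. Partner A is `[N-:7]=[N+:2]=[CH:3]c1ccccc1`, which bears N2, C3 and N7, and partner B is `[CH:8]#[C:1]COC(=O)OC`, which bears C1 and C8. In the drawing of partner A, N2 sits between C3 and N7, and C3 carries a hydrogen and the phenyl ring. In partner B, C8 carries only a hydrogen, and C1 carries the methylene that leads to the carbonate. Two bonds form, C3-C8 and N7-C1. C3-N2 drops to a single bond, and the triple bond C8-C1 drops to a double bond. The product carries a five-membered ring, with the phenyl ring on C3 and the carbonate side chain on C1.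

The forecaster reasoned that partner A would give electrons to partner B. It expected the phenyl group on C3 to push the filled orbital of the dipole upward. It argued that the carbonate would activate the triple bond only weakly, since a methylene separates it from C1. The forecaster concluded that C3 should attack C8 with the main orbital interaction, and that N7 should close onto C1. It guessed a distance for each forming bond, with N7-C1 the longer of the two. The forecaster judged the step strongly exothermic, so it expected an early saddle point with both forming bonds still long. It reasoned that the phenyl group would bring the barrier down, and that the weak activation would keep it from being very low. It guessed one figure for the barrier from these thoughts.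

Now the height of the climb. Here the level is ωB97M-V/def2-TZVP//B3LYP-D3(BJ)/def2-SVP in the gas phase, energies are told in electronic energy and a barrier is measured from the separated molecules, save where something else is named. Level after level on the same structures (the saddle point and the minima on both sides, from B3LYP-D3(BJ)/def2-SVP), the barrier in electronic energy above the separated molecules in the gas phase reads 10.2 kcal/mol at B3LYP-D3(BJ)/def2-SVP, 12.2 kcal/mol at M06-2X/6-31G(d), 9.5 kcal/mol at PBE0-D3(BJ)/def2-SVP, 13.8 kcal/mol at ωB97X-D/6-311+G(d,p) and 13.4 kcal/mol at ωB97M-V/def2-TZVP. The blind forecast of 15.0 kcal/mol for the barrier in electronic energy above the separated molecules at ωB97M-V/def2-TZVP//B3LYP-D3(BJ)/def2-SVP in the gas phase came out 1.6 kcal/mol too high, which counts as a hit. The next practical question is the solvent. Going from the gas phase to the SMD (solvation model based on density) continuum model of toluene at B3LYP-D3(BJ)/def2-SVP, in electronic energy, moves the barrier, counted from the separated molecules, by 0.3 kcal/mol: the two values count as about the same. Going from the gas phase to a conductor-like polarizable continuum model of acetonitrile at B3LYP-D3(BJ)/def2-SVP, in electronic energy, raises the barrier, counted from the separated molecules, by 1.2 kcal/mol. From the two starting molecules to the ring, the calculation arrives at a reaction energy that comes to -55.8 kcal/mol between the separate, relaxed molecules of the two sides, in electronic energy at ωB97M-V/def2-TZVP//B3LYP-D3(BJ)/def2-SVP in the gas phase.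

Next comes the shape of the saddle point. The optimised structure has C3-C8 measuring 2.20 Å at the transition state. The forecast of 2.20 Å for C3-C8 came out exactly right, which counts as a hit. Across the forming ring, the same structure has N7-C1 measuring 2.34 Å. The forecast of 2.50 Å for N7-C1 came out 0.16 Å too long. Where the path stops, the finished ring has C3-C8 measuring 1.49 Å at the product end of the path and N7-C1 measuring 1.43 Å.

What does it cost the two molecules to reach that shape? On this point, the electronic distortion energy of partner A at B3LYP-D3(BJ)/def2-SVP in the gas phase, 16.9 kcal/mol, is larger than that of partner B, 8.1 kcal/mol. The saddle point also carries an electronic interaction energy of -14.9 kcal/mol between the two distorted partners at the transition state at B3LYP-D3(BJ)/def2-SVP in the gas phase.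

How far have the bonds come by then? By bond order is meant the Wiberg bond order in the IAO basis, by charge the IAO charge, at B3LYP-D3(BJ)/def2-SVP. The two new bonds appear as C3-C8 with a bond order of 0.31 at the transition state and N7-C1 with a bond order of 0.24. The bonds of the starting molecules appear as C3-N2 with a bond order of 1.27, C8-C1 with a bond order of 2.55 and N7-N2 with a bond order of 2.29. C3-C8 has covered 31% of the way to its product bond order, and N7-C1 has covered 22% of the way to its product bond order. The two forming bonds have made 26% of their change in bond order on average, with a synchronicity of 0.83 at the transition state. Along the path the bonds change in one stage. The blind forecast that the transition state would be early holds: this is an early transition state.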